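The forecaster could see the structures, the bonds that change, the level, the medium and what was asked. It could not see one number of the calculation. I start where it started, with the drawing: `CC(=O)c1ccc([C:10](=[O:2])[CH:4]=[C:3]=[O:1])cc1.[CH:6]#[CH:8]>>CC(=O)c1ccc(-[c:10]2[o:2][cH:6][cH:8][c:3](=[O:1])[cH:4]2)cc1`. The step drawn here, read from left to right, is a [4+2] cycloaddition of an alpha-oxoketene with an alkyne to a 4H-pyran-4-one. Partner A is `CC(=O)c1ccc([C:10](=[O:2])[CH:4]=[C:3]=[O:1])cc1`, which bears O1, O2, C3, C4 and C10, and partner B is `[CH:6]#[CH:8]`, which bears C6 and C8.

I read partner A along its chain. O2 is double-bonded to C10. C10 carries the aryl ring, and that ring carries an acetyl group. C10 is joined to C4, C4 is double-bonded to C3, and C3 is double-bonded to O1. Partner B is a bare triple bond between C6 and C8, with one hydrogen on each carbon. Two bonds form: O2-C6 and C3-C8. I count the new ring of the product, and it has six atoms. In the product C10-C4 rises to a double bond. O2-C10 drops to a single bond, and C4-C3 drops to a single bond. The triple bond C6-C8 becomes a double bond.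

Now I retell the forecaster's reasoning. The forecaster reasoned that C3 would be very electrophilic. It reasoned that O1 and the conjugated carbonyl would both pull density from that carbon. The forecaster expected the pi electrons of partner B to attack C3. O2 was thought to be a weak nucleophile. The forecaster pictured C3-C8 as the tighter contact at the saddle point. O2-C6 should stay long there, yet within bonding reach. The forecaster judged that partner B would bring no polar activation. It expected a real cost for bending both partners. It thought the charge complementarity at C3 would offset part of that cost. The forecaster inferred a barrier from that balance. It reasoned that the two contacts and the strongly downhill closure would place the transition state midway. The forecaster pictured the transition state as central.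

Now the calculation. I take the carbon-carbon contact at the saddle point. The optimised structure has a C3-C8 distance of 2.08 Å at the transition state. The forecast of 2.05 Å for C3-C8 was 0.03 Å too short, which counts as a hit. Then the oxygen contact. Here I find an O2-C6 distance of 2.18 Å. The forecast of 2.55 Å for O2-C6 was 0.37 Å too long. Where do these two bonds finish? The path closes with a C3-C8 distance of 1.47 Å at the product end of the path and an O2-C6 distance of 1.35 Å.

Next I need energies, and I fix their meaning: unless something else is named, an energy here is an electronic energy at ωB97M-V/def2-TZVP on geometries from B3LYP-D3(BJ)/def2-SVP in the gas phase, and a barrier is counted from the complex of the two partners. The frontier orbitals come before the climb. The gap from the HOMO of partner A to the LUMO of partner B at B3LYP-D3(BJ)/def2-SVP, 8.1 eV, is larger than the gap from the HOMO of partner B to the LUMO of partner A at B3LYP-D3(BJ)/def2-SVP, 5.5 eV. What does each partner pay to take its shape at the saddle point? The electronic distortion energy of partner B at B3LYP-D3(BJ)/def2-SVP in the gas phase, 7.9 kcal/mol, is smaller than that of partner A, 16.0 kcal/mol. The partners get something back. In the calculation that is an electronic interaction energy of -9.3 kcal/mol between the two distorted partners at the transition state at B3LYP-D3(BJ)/def2-SVP in the gas phase. The 16.0 kcal/mol of electronic energy to distort partner A, the 7.9 kcal/mol of electronic energy to distort partner B and the electronic interaction energy of -9.3 kcal/mol between them add up to the barrier of 14.6 kcal/mol in electronic energy above the separated molecules at B3LYP-D3(BJ)/def2-SVP in the gas phase. I still need the climb from the complex of the two partners. The calculation gives a barrier in electronic energy above the complex of the two partners at ωB97M-V/def2-TZVP//B3LYP-D3(BJ)/def2-SVP in the gas phase that comes to 25.8 kcal/mol. The blind forecast of 27.0 kcal/mol for the barrier in electronic energy above the complex of the two partners at ωB97M-V/def2-TZVP//B3LYP-D3(BJ)/def2-SVP in the gas phase was 1.2 kcal/mol too high, which counts as a hit. The whole step comes with a -53.8 kcal/mol reaction energy in electronic energy between the minima at the two ends of the path at ωB97M-V/def2-TZVP//B3LYP-D3(BJ)/def2-SVP in the gas phase.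

Last comes the bonding at the saddle point. I fix the measure: bond orders are Wiberg bond orders in the IAO basis, at B3LYP-D3(BJ)/def2-SVP. The two forming bonds stand at C3-C8 with a bond order of 0.33 at the transition state and O2-C6 with a bond order of 0.19. The chain of partner A has C10-C4 with a bond order of 1.22, O2-C10 with a bond order of 1.57 and C4-C3 with a bond order of 1.43. At its end I read C3-O1 with a bond order of 1.96. Partner B has C6-C8 with a bond order of 2.55. How far have the forming bonds come? C3-C8 has covered 31% of the way to its product bond order. O2-C6 has covered 16% of the way to its product bond order. On average the two forming bonds stand at 24% of their change in bond order. I note a synchronicity of 0.69 at the transition state. How many stages are there? The path runs in one stage. And where on the path does the transition state stand? The blind forecast that the transition state would be central does not hold: this is an early transition state.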